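`COC(OC)[C@@H:5](C)[c:3]1[n:4][o:6][c:1](=O)[o:8]1`

On the ring carbon C3 of `COC(OC)[C@@H:5](C)[c:3]1[n:4][o:6][c:1](=O)[o:8]1` sits C5, a stereocentre that bears one hydrogen, a methyl group and a carbon with two methoxy groups. The two methoxy groups therefore stand one carbon away from C5, and C5 itself carries no oxygen. The ring is five-membered and runs from C3 through N4, O6 and C1 to O8, which closes back onto C3. C3 bears C5 as its one substituent outside the ring. N4 and O6 are joined directly to each other, and neither of them bears a substituent. C1 stands between the two ring oxygens O6 and O8 and carries a carbonyl oxygen outside the ring. The reaction as drawn is `COC(OC)[C@@H:5](C)[c:3]1[n:4][o:6][c:1](=O)[o:8]1>>COC(OC)[C@@H:5](C)[N:4]=[C:3]=[O:8].O=[C:1]=[O:6]`. As drawn, from left to right, this step is a loss of carbon dioxide from a dioxazolone to an isocyanate (the Lossen type).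

The products are the isocyanate `COC(OC)[C@@H:5](C)[N:4]=[C:3]=[O:8]` and carbon dioxide, `O=[C:1]=[O:6]`. In the isocyanate the chain of atoms runs from C5 to N4, from N4 to C3 and from C3 to O8. The carbon dioxide holds C1, O6 and the former carbonyl oxygen. Of the five ring atoms, C3, N4 and O8 therefore end up in the isocyanate, and C1 and O6 end up in the carbon dioxide. Comparing the two sides atom by atom gives the bonds that change. C5-N4 forms. C5-C3 breaks. N4-O6 breaks. C1-O8 breaks. One bond thus forms and three break, all in the same step. C3-O8 rises to a double bond. O6-C1 rises to a double bond. C3 and N4 are neighbours on both sides of the arrow, and so are C3 and O8. C5 keeps its hydrogen, its methyl group and the carbon with the two methoxy groups, and it exchanges one neighbour: C3 on the left of the arrow, N4 on the right. Both sides draw C5 with a defined configuration. None of the bonds within the methoxy groups changes.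

Energies are electronic, at B3LYP-D3(BJ)/def2-SVP in the gas phase, counted from the minimum at the reactant end of the path; how far a bond has come means the share made of its change in Wiberg bond order between the path's two ends. 37.9 kcal/mol is the barrier, -45.3 kcal/mol the reaction energy. At the saddle point C5-N4 measures 2.21 Å (bond order 0.14), C5-C3 measures 1.57 Å (bond order 0.80), N4-O6 measures 1.93 Å (bond order 0.34) and C1-O8 measures 2.19 Å (bond order 0.17). 45%: so far, on the mean, the four forming and breaking bonds have come at the saddle point; over 239 steps of the class, computed alike, the median is 45%, and the middle eight tenths run from 44% to 46%: this step lies at that median. These steps split at their median reaction energy, -46.1 kcal/mol: the more downhill half has its saddle points at a median of 45%, the other half at 45%: within a point of each other: in this class the two halves do not part; this step is of the less downhill half. Its class beside two others computed alike, in the order of their median reaction energies; each gives that median and the median of how far the bonds have come at the saddle points: this step's class, 239 steps: -46.1 kcal/mol, 45%; a 1,3-dipolar cycloaddition of a diazo compound to a thiocarbonyl group, 49 steps: -23.1 kcal/mol, 31%; a 1,3-dipolar cycloaddition of a diazo compound to a nitrile, 53 steps: -10.0 kcal/mol, 33%. On a next step of this step's class allow for one point to either side of the class's median: eight of ten or more of its steps lie within that.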